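`C/[N+:7]([CH2-:8])=[CH:4]/C#N.O=[N+]([O-])[CH:3]=[CH2:6]`

Two bonds have to be made, C4-C3 and C8-C6, and none is drawn as broken: `C/[N+:7]([CH2-:8])=[CH:4]/C#N.O=[N+]([O-])[CH:3]=[CH2:6]>>C[N:7]1[CH2:8][CH2:6][C@@H:3]([N+](=O)[O-])[C@@H:4]1C#N`. The step drawn here, read from left to right, is a 1,3-dipolar cycloaddition of an azomethine ylide to an alkene. The ylide on the left has its reacting chain in C8, N7 and C4. C8 is a methylene end with a formal negative charge. N7 carries the formal positive charge and a methyl group; it is singly bonded to C8 and doubly bonded to C4. C4 bears one hydrogen and a cyano group. The alkene is nitroethene: C3 bears one hydrogen and the nitro group, and C6 is a methylene end, doubly bonded to C3. On the product side stands one neutral molecule, a pyrrolidine. Its five-membered ring holds one nitrogen and four carbons. Read from the nitrogen, the ring runs N7, C8, C6, C3, C4. The new bond C8-C6 joins the two methylene carbons, and the new bond C4-C3 joins the carbon with the cyano group to the carbon with the nitro group. C3-C6 drops to a single bond. N7 is joined to C4 by a single bond, and the formal charges on N7 and C8 are gone. C3 and C4 are drawn as stereocentres, each with one hydrogen. The energies are electronic, in the gas phase; the geometries come from B3LYP-D3(BJ)/def2-SVP and stay the same at both levels; a reaction energy is the difference between the separate, relaxed molecules of the two sides. This step's reaction energy is -51.8 kcal/mol at B3LYP/def2-SVP and -59.1 kcal/mol at B3LYP-D3(BJ)/def2-SVP: a shift of -7.3 kcal/mol. In this class, with 449 steps counted, the median shift is -8.0 kcal/mol, with eight of ten between -9.3 kcal/mol and -6.5 kcal/mol; among those counted, this step lies inside that span. For a further step of this class, the class's rule gives that step's reaction energy at B3LYP-D3(BJ)/def2-SVP as the one at B3LYP/def2-SVP less 8.0 kcal/mol, give or take 1.5 kcal/mol (how far that span reaches from its median); that margin is on the change of level alone. For this step the rule yields -51.8 kcal/mol less 8.0 kcal/mol, that is -59.8 kcal/mol; the calculation at B3LYP-D3(BJ)/def2-SVP has -59.1 kcal/mol; the two values lie 0.7 kcal/mol apart, inside the margin.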